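Two bonds have to be made in `O=[C:5]=[C:7](Cl)Cl.C[C:9]#[C:6]C#N>>C[C:9]1=[C:6](C#N)[C:7](Cl)(Cl)[C:5]1=O`, C7-C6 and C5-C9, and nothing has to break outright. C7-C5 drops to a single bond, and C9-C6 goes from a triple bond to a double bond. The step drawn here, read from left to right, is a [2+2] cycloaddition of a ketene with an alkyne to a cyclobutenone. Partner A is `O=[C:5]=[C:7](Cl)Cl`, which bears C5 and C7, and partner B is `C[C:9]#[C:6]C#N`, which bears C6 and C9.

Now look at what sits on the reacting carbons. C5 carries the oxygen and C7 carries both chlorines. On the other partner, C9 carries the methyl group and C6 carries the cyano group. The product is a ring of four carbons. A chemist at the drawing board has a few open questions here. Do the two new bonds grow at the same pace, or does one of them get going on its own? Which partner hands electrons to the other? How high is the climb, and where does the step end?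

Start with the transition state, which has a single imaginary frequency of 402i cm-1. The optimised structure there has 2.92 Å for C7-C6 and 1.84 Å for C5-C9 at the transition state. For comparison, the finished ring has C7-C6 measuring 1.52 Å at the product end of the path and C5-C9 measuring 1.50 Å. Bond orders are Wiberg bond orders in the IAO basis and charges are IAO charges, at B3LYP-D3(BJ)/def2-SVP. Which of the two new bonds has come further? C5-C9 is further along than C7-C6 at the transition state. In numbers, C7-C6 has made 10% of its change in bond order at the transition state, and C5-C9 has made 45% of its change in bond order. The motion across the saddle point tells the same thing in its own way: C5-C9 makes up 100% of the stretching of the two forming bonds in the imaginary mode. Where does this point lie between the two ends? On average the two forming bonds stand at 27% of their change in bond order at the transition state, and the saddle point is early.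

Next, the electrons. The orbitals are one place to look, and there the gap from the HOMO of partner A to the LUMO of partner B at B3LYP-D3(BJ)/def2-SVP, 5.3 eV, and the gap from the HOMO of partner B to the LUMO of partner A at B3LYP-D3(BJ)/def2-SVP, 5.4 eV, are about the same. Counting charge instead, partner B has given up 0.16 e of charge at the transition state, and partner A has taken up 0.16 e of charge at the transition state. On C5, the path goes from a charge of 0.41 e on C5 at the reactant end of the path to a charge of 0.31 e on C5 at the transition state.

That leaves the energy, the part that matters for planning a reaction. The level is B3LYP-D3(BJ)/def2-TZVP//B3LYP-D3(BJ)/def2-SVP in the gas phase, the energies are given in free energy (harmonic, 1 atm) and a barrier is counted from the complex of the two partners, unless something else is named. For this step the calculation gives a barrier of 23.4 kcal/mol above the complex of the two partners, in free energy (harmonic, 1 atm) at B3LYP-D3(BJ)/def2-TZVP//B3LYP-D3(BJ)/def2-SVP in the gas phase. At the far end stands the ring, with a reaction energy that comes to -36.3 kcal/mol between the minima at the two ends of the path, in free energy (harmonic, 1 atm) at B3LYP-D3(BJ)/def2-TZVP//B3LYP-D3(BJ)/def2-SVP in the gas phase.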